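How high is the barrier when this thiolate adds to the substrate, and how long is the forming bond at the saddle point?

Let us begin with the drawn structures: `O(C)c1cc(c(OC)c2ccoc21)/[CH:6]=[CH:9]/[C:5](c1ccccc1)=O.C([S-:7])CO>>c1c(/[C:5]([O-])=[CH:9]/[C@H:6]([S:7]CCO)c2c(c3ccoc3c(c2)OC)OC)cccc1`. In the substrate, C6 and C9 are joined by a double bond, and C9 is bonded to the carbonyl carbon C5. C5 also carries a phenyl ring. C6 carries a benzene ring with two methoxy groups and a fused furan ring. In the hydroxyethanethiolate, S7 bears the negative charge, and a two-carbon chain links it to a hydroxyl group. In the product, S7 is bonded to C6, and the oxygen on C5 bears the negative charge. The new bond C6-S7 forms, C6-C9 becomes a single bond, C9-C5 becomes a double bond, and the bond from C5 to its oxygen becomes a single bond.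

The reaction is a conjugate addition of a thiolate to an unsaturated carbonyl compound.

Now take the view of someone working from the drawings. The forecaster saw the drawings, the bonds that change, the method and the questions, but no number. The forecaster reasoned that the barrier would measure how hard moving charge from a soft, well-stabilised sulfur anion into the acceptor orbital of the substrate would be. It reasoned that the electron-rich aryl group on C6 would lower the electrophilicity of C6. The forecaster argued that this conjugation would be lost on addition. The forecaster thought that the benzoyl end would help by spreading the developing negative charge. The forecaster judged that the barrier would stand above that of a simple unsubstituted enone. It also judged that anion addition to a polarised alkene should be easy. The forecaster expected the forming bond to stay much longer than a finished carbon-sulfur bond. It reasoned that the large radius of sulfur would fix that distance.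

Now we can turn to the calculation.

Both geometries and energies were produced by OrbMol v2, a neural network potential. The potential approximates ωB97M-V with def2-TZVPD. A small network trained on similar steps at the potential's target DFT level corrected geometries and energies alike.

Numbers mean gas-phase electronic energy, counted from the complex of the two partners.

This addition comes out with a 2.9 kcal/mol barrier. The start is one located arrangement of the partners, in one conformer, which need not be the lowest.

The blind guess of 9.0 kcal/mol for the barrier came out 6.1 kcal/mol too high.

Comparing the two sides of the step, the computation yields a reaction energy of -2.9 kcal/mol between the minima at either end.

The charges and the Wiberg bond orders are those of GFN2-xTB.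

How far have the changing bonds come? The computed structure carries a C6-S7 bond order of 0.35 in the transition state, a C6-C9 bond order of 1.45 and a C9-C5 bond order of 1.23.

And what about the forming bond itself? The optimised structures show C6-S7 measuring 1.87 Å at the product end and a C6-S7 distance of 2.41 Å at the transition state.

The forecast of 2.40 Å for C6-S7 lay 0.01 Å too short. The drawing leaves out a hydrogen bond from a hydroxyl hydrogen to S7, present at all three points. One barrier of the step, forward or back, lies near the error of the method. The saddle point lies below the separated partners.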